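Look at what the forecaster had in front of it: the structures, the list of bonds that change, the level, the medium and the question. It had no number from the calculation, so for the next few minutes you stand where it stood. Here is the reaction as drawn: `CC(C)O[C:3]1=[C:2](C)[CH2:6][N:9]=[N:4][CH2:8]1>>CC(C)O[C:3]([C:2](C)=[CH2:6])=[CH2:8].[N:4]#[N:9]`. As drawn, from left to right, this step is a retro-Diels-Alder loss of dinitrogen from a 3,6-dihydropyridazine to a diene.

Read the reactant with me. It is a ring of six atoms. Walk round it and you meet C3, C2, C6, N9, N4 and C8. C3 carries the isopropoxy group, C2 carries a methyl group, and these two carbons share the ring double bond. C3 is joined to C8, C2 is joined to C6, and N9 and N4 are joined by a double bond. What has to change? C8-N4 breaks and C6-N9 breaks. N9-N4 rises to a triple bond and leaves as dinitrogen. C8-C3 rises to a double bond, C2-C6 rises to a double bond, and C3-C2 drops to a single bond. An open chain remains, still bearing the isopropoxy and methyl groups.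

What would you say from this alone? The forecaster reasoned that forming dinitrogen would give the step a strong driving force. It concluded that the transition state should then resemble the reactant and lie early. Both carbon-nitrogen bonds should then need only a moderate stretch. How would the two bonds differ? The forecaster argued that the oxygen on C3 would stabilize whatever character developed there as C8-N4 lengthened. C8-N4 was expected to be the longer of the two at the transition state, and C6-N9 would sit beside the less donating methyl-bearing carbon. And the barrier? The forecaster judged that rings of this type should lose dinitrogen readily, and it expected the alkoxy group to lower the barrier slightly.

Now to the calculation. Barriers are counted from the minimum at the reactant end of the path; unless something else is named they are given in electronic energy, in the gas phase, at B3LYP-D3(BJ)/def2-SVP. Take the balance of the whole step before anything else: it comes out as a -34.3 kcal/mol reaction energy in electronic energy between the minima at the two ends of the path at B3LYP-D3(BJ)/def2-SVP in the gas phase.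

How high is the climb? One further functional comes to a barrier of 13.2 kcal/mol in electronic energy above the minimum at the reactant end of the path at M06-2X/6-311+G(d,p)//B3LYP-D3(BJ)/def2-SVP in the gas phase. A second comes to a barrier of 14.7 kcal/mol in electronic energy above the minimum at the reactant end of the path at PBE0-D3(BJ)/def2-SVP//B3LYP-D3(BJ)/def2-SVP in the gas phase. A third comes to a barrier of 14.0 kcal/mol in electronic energy above the minimum at the reactant end of the path at ωB97M-V/def2-TZVP//B3LYP-D3(BJ)/def2-SVP in the gas phase. The functional that produced the structures comes to a barrier of 10.9 kcal/mol in electronic energy above the minimum at the reactant end of the path at B3LYP-D3(BJ)/def2-SVP in the gas phase. The blind forecast of 28.0 kcal/mol for the barrier in electronic energy above the minimum at the reactant end of the path at B3LYP-D3(BJ)/def2-SVP in the gas phase lies 17.1 kcal/mol over the calculated value.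

What does a surrounding continuum do to that climb? Going from the gas phase to a conductor-like polarizable continuum model of toluene at B3LYP-D3(BJ)/def2-SVP, in electronic energy, raises the barrier, counted from the reactant at its lowest located minimum, by 1.1 kcal/mol. Next, going from the gas phase to a conductor-like polarizable continuum model of acetonitrile at B3LYP-D3(BJ)/def2-SVP, in electronic energy, raises the barrier, counted from the reactant at its lowest located minimum, by 2.0 kcal/mol.

Turn now to the two bonds that break. The calculation starts from C8-N4 measuring 1.50 Å at the reactant end of the path and C6-N9 measuring 1.50 Å. At the saddle point, the optimised structure has C8-N4 measuring 1.85 Å at the transition state. The forecast of 2.25 Å for C8-N4 is 0.40 Å longer than the calculated value. The second breaking bond shows C6-N9 measuring 1.77 Å. The forecast of 2.10 Å for C6-N9 is 0.33 Å longer than the calculated value.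

What does the route between the two ends look like? The path runs in one stage. To see how the bonding stands at its saddle point, you need one definition: the bond orders are of Wiberg's kind, in the IAO basis and the charges are IAO charges. For the two bonds that break, the calculation has C8-N4 with a bond order of 0.59 at the transition state and C6-N9 with a bond order of 0.63. Along the carbon chain, the structure shows C8-C3 with a bond order of 1.24, C2-C6 with a bond order of 1.25 and C3-C2 with a bond order of 1.46. Between the nitrogens stands N9-N4 with a bond order of 2.32.

And the charges on those nitrogens? At N9 the calculation pairs a charge of -0.10 e on N9 at the reactant end of the path with a charge of -0.07 e on N9 at the transition state. At N4 it pairs a charge of -0.11 e on N4 at the reactant end of the path with a charge of -0.08 e on N4 at the transition state.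

One question remains: where on the path does the saddle point stand? C8-N4 stands at 38% of its change in bond order, and C6-N9 stands at 34% of its change in bond order. On average the two breaking bonds stand at 36% of their change in bond order. C8-N4 and C6-N9 are about equally far along at the transition state. The blind forecast that the transition state would be early holds: this is an early transition state.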